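`C[C:1]#[N+:5][N-:4][C:7](OC(F)(F)F)=[CH2:3]`

A methyl group sits on C1 in `C[C:1]#[N+:5][N-:4][C:7](OC(F)(F)F)=[CH2:3]>>C[C:1]1=[N:5][N:4]=[C:7](OC(F)(F)F)[CH2:3]1`, and a trifluoromethoxy group sits on C7, bound through its oxygen. C3 next door is a bare methylene end with two hydrogens, and N4 and N5 carry no group of their own. Read as a synthetic chemist reads a drawing, the starting material is an open chain of five atoms in the row C1, N5, N4, C7, C3. C1 is triply bonded to N5, and C7 is doubly bonded to C3. N5 has a formal positive charge and N4 a formal negative charge, side by side, in a molecule that is neutral overall. The reaction bends nothing off and adds nothing: the two ends of the chain join as the new bond C1-C3 forms, and no bond breaks. In the same step C7-C3 drops to a single bond, N4-C7 rises to a double bond, and C1-N5 drops to a double bond. The product is a ring of five atoms with two carbon-nitrogen double bonds and no formal charges. Its methylene, C3, now stands between C1 and C7.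

For this reaction's class there is a card (a summary in numbers, counted over reactions of one class), made from 36 reactions that we computed ourselves; as drawn, each is a 1,5-electrocyclisation of an N-vinyl nitrile imine; these reactions all start from an N-vinyl nitrile imine with methyl on the nitrile carbon and a group on the vinyl carbon that bears nitrogen. All energies here are electronic, at ωB97M-V/def2-TZVP//B3LYP-D3(BJ)/def2-SVP in the gas phase, and a barrier is measured from the minimum at the reactant end of the path. The barriers on the card centre on a median of 14.4 kcal/mol and, for eight of ten, stay between 12.4 kcal/mol and 15.4 kcal/mol. The card checks itself: one member is left out and estimated by the median of the rest, and so each in turn; the mean miss is 0.9 kcal/mol, and 86% of the members are met within two kcal/mol. For this reaction the estimate, the median of the other members, is 14.3 kcal/mol. Calculated, this reaction's barrier is 15.3 kcal/mol. Of the card's barriers eight in ten fill a range, and this one lies at its upper edge, within 0.1 kcal/mol of that end. The estimate missed by 1.0 kcal/mol, too low; that is about as large as the card's mean error of 0.9 kcal/mol. At the saddle point, for C1-C3 the card's middle eight tenths run from 2.40 Å to 2.48 Å, the card's estimate is 2.41 Å, the calculated length 2.43 Å.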